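`CC(C)[C:9]#[N+:4][O-:3].COC[C:8]#[CH:6]`

Bonds to make are C9-C8 and O3-C6, and none breaks as drawn in `CC(C)[C:9]#[N+:4][O-:3].COC[C:8]#[CH:6]>>COC[c:8]1[c:9](C(C)C)[n:4][o:3][cH:6]1`. As drawn, from left to right, this step is a 1,3-dipolar cycloaddition of a nitrile oxide to an alkyne.

Left side, molecule one: `CC(C)[C:9]#[N+:4][O-:3]` is the nitrile oxide. Its chain runs C9, N4, O3, with C9 triple-bonded to N4, a formal plus charge on N4 and a formal minus charge on O3. C9 carries an isopropyl group.

Left side, molecule two: `[CH:6]#[C:8]COC` is a terminal alkyne, with C8 triple-bonded to C6. C6 is the end carbon and bears one hydrogen. C8 carries a methoxymethyl group, whose methylene carbon links C8 to the ether oxygen.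

Right side: `COC[c:8]1[cH:6][o:3][n:4][c:9]1C(C)C` is one neutral molecule, an isoxazole, with a ring of five atoms as drawn. Going round, the ring reads O3, N4, C9, C8, C6. C9-C8 is the new bond between the two carbon ends, and O3-C6 is the new bond from the oxide oxygen to the alkyne's end carbon. C9-N4 and C8-C6, triple on the left side, are ring bonds on the right. The isopropyl group on C9 and the methoxymethyl group on C8 now stand on neighbouring ring carbons, and C6 bears its hydrogen beside O3. Neither formal charge remains in the drawing of the product.

A reaction energy is the difference between the separate, relaxed molecules of the two sides; the comparison is of electronic energies in the gas phase; both levels are run on one set of geometries, from B3LYP-D3(BJ)/def2-SVP. This step's reaction energy reads -75.8 kcal/mol at B3LYP/def2-SVP and -83.3 kcal/mol at B3LYP-D3(BJ)/def2-SVP; that is a shift of -7.5 kcal/mol. In this class, with 231 steps counted, the median shift is -7.0 kcal/mol, with eight of ten between -8.5 kcal/mol and -5.4 kcal/mol; this step, one of those counted, lies inside that span. Given a further step of the class, take 7.0 kcal/mol off the value at B3LYP/def2-SVP, and the result estimates its reaction energy at B3LYP-D3(BJ)/def2-SVP, with a margin of 1.6 kcal/mol, as far as that span reaches from the median; that margin is on the change of level alone. This step by the rule: -75.8 kcal/mol less 7.0 kcal/mol comes to -82.8 kcal/mol, where B3LYP-D3(BJ)/def2-SVP gives -83.3 kcal/mol; the difference, 0.5 kcal/mol, is inside the margin.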